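Which groups sit on or next to the reacting atoms? The step is drawn as `Cl[C:1]#[N+:9][O-:2].C/[N:7]=[CH:3]/CC(F)(F)F>>C[N:7]1[C:1](Cl)=[N:9][O:2][C@@H:3]1CC(F)(F)F`.

As drawn, from left to right, this step is a 1,3-dipolar cycloaddition of a nitrile oxide to an imine.

What is each molecule on the left? The nitrile oxide `[O-:2][N+:9]#[C:1]Cl` is a chain of four atoms: chlorine sits on C1, a triple bond joins C1 to N9, N9 carries the positive formal charge and O2 the negative one. The imine `C/[N:7]=[CH:3]/CC(F)(F)F` has a double bond between N7 and C3. A methyl group sits on N7, and C3 carries one hydrogen and a methylene group that bears a trifluoromethyl group, which puts the three fluorines on the carbon next but one to C3.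

What stands on the right? The single product `C[N:7]1[C:1](Cl)=[N:9][O:2][C@@H:3]1CC(F)(F)F` holds every atom of both molecules and has a ring of five atoms, in the order N7, C1, N9, O2, C3. It carries no formal charge, and C3 is a stereocentre, drawn with one configuration.

Which bonds are new, and which are gone? Two bonds form. C1-N7 forms between the chlorine-bearing carbon and the methyl-bearing nitrogen, and O2-C3 forms between the negatively charged oxygen and the imine carbon. No bond breaks as drawn. C1-N9 drops to a double bond, and N7-C3 drops to a single bond.

A reaction energy here is the product side's energy less the reactant side's, taken between the separate, relaxed molecules of the two sides; a single level serves throughout, B3LYP-D3(BJ)/def2-SVP in the gas phase, for geometries and harmonic frequencies too; the class is one in which two molecules become one; each species counts as an ideal gas at 1 atm, 298.15 K. In electronic energy the reaction energy is -50.2 kcal/mol, in free energy -32.0 kcal/mol: this step's correction comes to +18.2 kcal/mol. Two molecules end as one, so free motion has turned into vibration: the entropy term alone comes to +15.8 kcal/mol; the rest of the correction, +2.4 kcal/mol, is zero-point energy and thermal enthalpy. Taking every class together, over 22,021 computed steps in which two molecules become one, none larger than 28 non-hydrogen atoms, the corrections have their median at +18.1 kcal/mol; +16.1 kcal/mol to +19.7 kcal/mol holds four in five; for a step whose class is not counted, that gives: electronic reaction energy plus 18.1 kcal/mol, margin 2.0 kcal/mol. The margin is too narrow for some kinds of joining, though, whose correction is only about 15 kcal/mol. For the 74 steps counted in this class alone the correction has a median of +17.5 kcal/mol and spans +16.3 kcal/mol to +18.8 kcal/mol in four cases of five; this step's own correction lies inside that range. On a further step of the class the estimate of the reaction energy in free energy is its electronic reaction energy plus 17.5 kcal/mol, give or take 1.3 kcal/mol, that range's farthest reach from its median; the margins told here describe the correction's spread, not the reaction energy's accuracy. On this step the coarser rule gives -32.1 kcal/mol against -32.0 kcal/mol computed: 0.1 kcal/mol apart, inside the coarser rule's margin of 2.0 kcal/mol. The class's rule on this step: -50.2 kcal/mol plus 17.5 kcal/mol gives -32.7 kcal/mol, 0.7 kcal/mol from the computed -32.0 kcal/mol, inside the class's margin of 1.3 kcal/mol; of the two the rule by the count of molecules lands nearer.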